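Student: This ring with a furan and a trifluoromethyl group on it can come apart in two ways: how high is each barrier, and what do the two transition states look like?

Tutor: Let us begin with the drawing, `O=[C:5]1[CH2:2][C@@:1](c2ccoc2)(C(F)(F)F)[O:4]1`. C1 carries the furan ring and the trifluoromethyl group, and it is bonded to the methylene carbon C2 and to the ring oxygen O4. C5 bears the carbonyl oxygen and is bonded to both C2 and O4. The ring as drawn has four members. Its ring bonds fall into two opposite pairs, and each pair gives one path.

One path is the loss of a ketene: `O=[C:5]1[CH2:2][C@@:1](c2ccoc2)(C(F)(F)F)[O:4]1>>O=[C:5]=[CH2:2].FC(F)(F)[C:1](c1ccoc1)=[O:4]`. Here C2-C1 breaks and O4-C5 breaks, while C2-C5 rises to a double bond and C1-O4 rises to a double bond. The other path is the loss of carbon dioxide: `O=[C:5]1[CH2:2][C@:1](c2ccoc2)(C(F)(F)F)[O:4]1>>O=[C:5]=[O:4].FC(F)(F)[C:1](c1ccoc1)=[CH2:2]`. Here C2-C5 breaks and C1-O4 breaks, while C2-C1 rises to a double bond and O4-C5 rises to a double bond. The fragment with the furan ring is then an alkene between C1 and C2. The reactants drawn for the two paths are mirror images, but either enantiomer can take either path.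

What would one expect from these structures alone? The forecaster reasoned that carbon dioxide would be about as stable as a small molecule gets. It thought that ketene would be a poor product. The forecaster argued that the carbon dioxide fragmentation should release far more energy and that its transition state should lie correspondingly lower. The forecaster thought that the trifluoromethyl group would give the ketene path partial help. The forecaster expected that the loss of carbon dioxide path would have the lower barrier, and that the gap between the barriers would be clear.

Now for the energies. Unless something else is named, an energy here is an electronic energy at ωB97M-V/def2-TZVP on geometries from B3LYP-D3(BJ)/def2-SVP in the gas phase, and a barrier is counted from the reactant at its lowest located minimum. On the two barriers, the blind forecast that the loss of carbon dioxide path would have the lower barrier holds: the barrier in electronic energy above the reactant at its lowest located minimum at ωB97M-V/def2-TZVP//B3LYP-D3(BJ)/def2-SVP in the gas phase on the loss of carbon dioxide path, 41.8 kcal/mol, is lower than that on the loss of a ketene path, 58.0 kcal/mol. The blind forecast of 10.0 kcal/mol for the gap by which the loss of carbon dioxide path would lie below the other, both barriers taken in electronic energy above the reactant at its lowest located minimum at ωB97M-V/def2-TZVP//B3LYP-D3(BJ)/def2-SVP in the gas phase, came out 6.2 kcal/mol too small.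

Set side by side, the barrier in electronic energy above the reactant at its lowest located minimum at ωB97M-V/def2-TZVP//B3LYP-D3(BJ)/def2-SVP in the gas phase of the loss of carbon dioxide path lies 16.2 kcal/mol below that of the loss of a ketene path. The loss of carbon dioxide path is favoured over the loss of a ketene path, of the paths computed. For comparison, the barrier in electronic energy above the reactant at its lowest located minimum at B3LYP-D3(BJ)/def2-SVP in the gas phase on the loss of a ketene path, 50.8 kcal/mol, is higher than that on the loss of carbon dioxide path, 33.7 kcal/mol. Next come the two sides of each reaction: the reaction energy in electronic energy between the separate, relaxed molecules of the two sides at ωB97M-V/def2-TZVP//B3LYP-D3(BJ)/def2-SVP in the gas phase on the loss of carbon dioxide path, -10.5 kcal/mol, is lower than that on the loss of a ketene path, 30.5 kcal/mol.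

Now let us follow each path to its saddle point and look at the two bonds that break there. The bond orders are of Wiberg's kind, in the IAO basis and the charges are IAO charges, at B3LYP-D3(BJ)/def2-SVP. The ketene path shows lengths of 2.36 Å for C2-C1 and 1.69 Å for O4-C5 at the transition state of the loss of a ketene path. The carbon dioxide path shows lengths of 1.72 Å for C2-C5 and 2.24 Å for C1-O4 at the transition state of the loss of carbon dioxide path. Within that second structure, C1-O4 is further along than C2-C5 at the transition state of the loss of carbon dioxide path. On the position along the path, the transition state is central in both paths.

Charges come next, atom by atom around the ring. At the carbonyl carbon, the charge on C5 at the transition state of the loss of carbon dioxide path, 0.57 e, is more positive than that at the transition state of the loss of a ketene path, 0.46 e. At the methylene carbon, the charge on C2 at the transition state of the loss of carbon dioxide path, -0.36 e, is more positive than that at the transition state of the loss of a ketene path, -0.43 e. At the ring oxygen, the charge on O4 at the transition state of the loss of a ketene path, -0.40 e, is more positive than that at the transition state of the loss of carbon dioxide path, -0.53 e. That leaves C1, the atom with the furan ring and the trifluoromethyl group, where the charge on C1 at the transition state of the loss of a ketene path, 0.28 e, is more positive than that at the transition state of the loss of carbon dioxide path, 0.15 e.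

Does the charge on C1 at the transition state go along with the barrier here?

In this pair the lower barrier in electronic energy above the reactant at its lowest located minimum at ωB97M-V/def2-TZVP//B3LYP-D3(BJ)/def2-SVP in the gas phase goes with the less positive charge on C1 at the transition state.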